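`c1ccc([N+:7](=[CH2:3])[O-:6])cc1.C[C:5]#[C:9]c1ccoc1>>C[C:5]1=[C:9](c2ccoc2)[CH2:3][N:7](c2ccccc2)[O:6]1`

`c1ccc([N+:7](=[CH2:3])[O-:6])cc1.C[C:5]#[C:9]c1ccco1>>C[C:5]1=[C:9](c2ccco2)[CH2:3][N:7](c2ccccc2)[O:6]1`

The two reactions drawn here belong to one class: read from left to right, each is a 1,3-dipolar cycloaddition of a nitrone to an alkyne.

Same in the 3-furyl member and the 2-furyl member: the nitrone partner. Its methylene carbon C3 is double-bonded to N7, which carries a phenyl group and the formal positive charge, and N7 is also bonded to O6, which carries the formal negative charge. The other partner in each is an internal alkyne, with C5 triple-bonded to C9 and a methyl group on C5.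

Two new bonds form in both reactions, C3-C9 and O6-C5. C3-N7 drops to a single bond, and C9-C5 drops to a double bond. No bond breaks as drawn.

The one group changed is the furyl ring, and it sits directly on C9, an atom that gains a bond. In the 3-furyl member, C9 is attached to a furan carbon whose two ring neighbours are both carbons. In the 2-furyl member, C9 is attached to a furan carbon bonded directly to the ring oxygen.

Each product has a five-membered ring made of O6, N7, C3, C9 and C5. The phenyl group stays on N7, the methyl group on C5 and the furyl group on C9, while C3 is now a ring methylene between N7 and C9. The formal charges of the nitrone are gone from the drawn products.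

At 1.0 kcal/mol or less a gap counts as too close to call; all barriers here are electronic energies in the gas phase; no structure is optimised anew for either level: the geometries are those of B3LYP-D3(BJ)/def2-SVP; both members' barriers are counted from the separated molecules.

At B3LYP-D3(BJ)/def2-SVP the barrier is 6.6 kcal/mol for the 3-furyl member and 3.3 kcal/mol for the 2-furyl member: the 2-furyl member has the lower barrier, by 3.3 kcal/mol.

For the 3-furyl member the barrier at ωB97M-V/def2-TZVP is 11.0 kcal/mol, for the 2-furyl member it is 8.3 kcal/mol; the gap is 2.7 kcal/mol, and the lower barrier is the 2-furyl member's.

Set against B3LYP-D3(BJ)/def2-SVP, ωB97M-V/def2-TZVP moves the 3-furyl member's barrier by +4.4 kcal/mol and the 2-furyl member's by +5.0 kcal/mol: the gap (the 2-furyl member's barrier less the 3-furyl member's) goes from -3.3 kcal/mol to -2.7 kcal/mol and so moves by 0.6 kcal/mol.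

Across 326 counted pairs of 329 reactions in this class, the sizes of the moves have these medians: 4.8 kcal/mol for a barrier, 0.5 kcal/mol for a gap; for eight of ten gaps the move is 0.9 kcal/mol or less; 221 of the pairs have a gap that is called at B3LYP-D3(BJ)/def2-SVP: at ωB97M-V/def2-TZVP the order is kept in 181 of these, turned round in 1 and too close to call in 39; this pair is one of those counted.

If a further pair of this class is in question, the gap at ωB97M-V/def2-TZVP is usually found within 0.9 kcal/mol of the gap at B3LYP-D3(BJ)/def2-SVP; against a gap's 0.5 kcal/mol, a barrier's own median move is 4.8 kcal/mol: twice as much or more; these numbers are on the change of level alone, not on how true either level is.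

The gap of this pair moves by 0.6 kcal/mol, which lies within the 0.9 kcal/mol that covers eight cases of ten; the order of the two holds, with the 2-furyl member the lower at B3LYP-D3(BJ)/def2-SVP as at ωB97M-V/def2-TZVP.

How often such an estimate holds was counted on some computed cases of the class; for further cases it may hold less often.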